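In `C=[CH:6][CH3:4].C#C[C:3](C)=[CH2:2]>>C=[C:6]=[CH2:4].C#C[CH:3](C)[CH3:2]`, the bonds to be made are H4-C2 and C3-H6, and the bonds to be broken are C4-H4 and C6-H6. A class here gathers steps in which the same bonds change; in this step two carbon-hydrogen bonds form, two carbon-hydrogen bonds break, a carbon-carbon single bond becomes a double bond and a carbon-carbon double bond becomes a single bond; its fellow members are steps that start from two molecules, from a public data set, recomputed here. In the steps of one class the same bonds change and the same ones share an atom; the members have at most 10 non-hydrogen atoms. One reactant, `C=[CH:6][CH3:4]`, is propene: its central carbon C6 bears H6 and a double bond to an unlabelled methylene end, and its methyl carbon C4 bears H4. The other reactant, `C#C[C:3](=[CH2:2])C`, is an enyne: C3 bears a methyl group and an ethynyl group and is doubly bonded to the methylene carbon C2. The two hydrogens H6 and H4 stand on neighbouring carbons of propene, and the two carbons that receive them, C3 and C2, are neighbours in the enyne. C4-C6 rises to a double bond, and C3-C2 drops to a single bond. At the saddle point the reacting atoms C4, H4, C2, C3, H6 and C6 form a ring of six atoms. One product is allene, `C=[C:6]=[CH2:4]`, in which C6 bears no hydrogen and stands between two double bonds, and C4 is a methylene end. The other, `C#C[CH:3](C)[CH3:2]`, is a terminal alkyne in which C3 bears the former H6, a methyl group and the ethynyl group and is singly bonded to C2, a methyl carbon bearing the former H4. The two barriers told here count from the separated molecules; in this class two molecules meet at the saddle point; all at B3LYP-D3(BJ)/def2-SVP in the gas phase, the geometries and harmonic frequencies too. The zero-point energy is the vibrational energy left at absolute zero; the saddle point's share less the starting point's is added to the electronic barrier. This step's barrier is 51.7 kcal/mol in electronic energy and 48.4 kcal/mol with zero-point energy: a correction of -3.3 kcal/mol. 74 steps counted for the class: a median correction of -3.3 kcal/mol, four in five between -4.0 kcal/mol and -2.7 kcal/mol; this step's correction lies inside that range. For a further step of the class: its electronic barrier less 3.3 kcal/mol, margin 0.7 kcal/mol: enough in at least four of five counted steps. 51.7 kcal/mol less 3.3 kcal/mol leaves 48.4 kcal/mol; computed: 48.4 kcal/mol; the gap, 0.0 kcal/mol, lies inside the margin. This step's electronic barrier is better taken from ωB97M-V/def2-TZVP, which on the same geometries gives 61.6 kcal/mol.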